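I begin with what the forecaster had in front of it. It could see the structures, the bonds that change, the level and the medium. It could see no number from the calculation. I start from the same place, the drawing.

The step as drawn is `C/[C:8]([CH3:6])=[CH:9]/[CH:4]=[N:1]/C1CC1>>C[C:8](=[CH2:6])/[CH:9]=[CH:4]\[NH:1]C1CC1`.

I read the left side. N1 is doubly bonded to C4, C4 is joined to C9, and C9 is doubly bonded to C8. C8 carries two methyl groups, and C6 is the carbon of the one that gives up H6. Now the right side. C6 is a methylene end doubly bonded to C8, and the former H6 stands on N1. The other methyl group stays a methyl group. N1 keeps its cyclopropyl group.

I commit to this reading of the bonds. H6-C6 breaks and H6-N1 forms. C6-C8 rises to a double bond, and so does C9-C4. C8-C9 drops to a single bond, and so does C4-N1. One hydrogen moves and the double bonds shift along the chain.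

The step drawn here, read from left to right, is a [1,5] sigmatropic shift of hydrogen from a methyl group, cis to the imine carbon and facing the lone pair of nitrogen, to the nitrogen of a 1-azadiene, giving a dienamine.

Next comes the forecaster's reasoning, which I keep as reasoning. The forecaster reasoned from all-carbon chains, where the hydrogen would have to travel between two atoms with three atoms lying between them. It thought the nitrogen end should help somewhat, because nitrogen should accept a hydrogen more readily than an unsaturated carbon. It expected the lone pair of the forming amine nitrogen to spread into the new diene and lower the transition state. The forecaster concluded that the barrier should lie a little below the hydrocarbon value.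

The shape of the saddle point came next in its reasoning. The forecaster judged that reactant and product should lie fairly close in energy, with the product perhaps slightly uphill. The forecaster inferred that the transition state should be roughly symmetric around the hydrogen and central. It expected the breaking bond to be somewhat longer than the forming bond at that point.

Now I turn to the energy. Barriers are counted from the reactant at its lowest located minimum; unless something else is named they are given in enthalpy, in the gas phase, at ωB97M-V/def2-TZVP//B3LYP-D3(BJ)/def2-SVP.

How high is the climb? The calculation arrives at a 29.0 kcal/mol barrier in enthalpy above the reactant at its lowest located minimum at ωB97M-V/def2-TZVP//B3LYP-D3(BJ)/def2-SVP in the gas phase. The blind forecast of 34.0 kcal/mol for the barrier in enthalpy above the reactant at its lowest located minimum at ωB97M-V/def2-TZVP//B3LYP-D3(BJ)/def2-SVP in the gas phase was 5.0 kcal/mol too high.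

I stay with the energy for one more line. For the step as a whole, the computed result is a reaction energy in enthalpy between the separate, relaxed molecules of the two sides at ωB97M-V/def2-TZVP//B3LYP-D3(BJ)/def2-SVP in the gas phase that comes to 6.5 kcal/mol. The path runs in one stage.

Now I follow the moving hydrogen. H6 is bound to C6 in the reactant, with an H6-C6 distance of 1.09 Å at the reactant end of the path. The optimised saddle point has an H6-C6 distance of 1.42 Å at the transition state. The forecast of 1.38 Å for H6-C6 was 0.04 Å too short, which counts as a hit.

I go to the receiving atom. At the same saddle point, the structure has an H6-N1 distance of 1.30 Å. The forecast of 1.30 Å for H6-N1 was exactly right, which counts as a hit. The finished bond has an H6-N1 distance of 1.02 Å at the product end of the path.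

Lengths are one measure, and I want a second one. Bond orders are Wiberg bond orders in the IAO basis and charges are IAO charges, at B3LYP-D3(BJ)/def2-SVP.

I take the charges on the three atoms at the centre of the move. The reactant end has H6 with a charge of 0.16 e at the reactant end of the path, and the saddle point has H6 with a charge of 0.21 e at the transition state. For the carbon, the pair is C6 with a charge of -0.40 e at the reactant end of the path and C6 with a charge of -0.46 e at the transition state. For the nitrogen, the pair is N1 with a charge of -0.27 e at the reactant end of the path and N1 with a charge of -0.27 e at the transition state.

Then the chain of heavy atoms. The saddle point carries a C6-C8 bond order of 1.33 and a C9-C4 bond order of 1.36. Beside these stand a C8-C9 bond order of 1.44 and a C4-N1 bond order of 1.50.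

Last come the two bonds to the hydrogen. The computed structure has an H6-N1 bond order of 0.46 and an H6-C6 bond order of 0.43.

How far along is the saddle point? H6-N1 has made 51% of its change in bond order, and H6-C6 has made 55% of its change in bond order. On average the two forming and breaking bonds stand at 53% of their change in bond order. The blind forecast that the transition state would be central holds: the saddle point is central.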